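Which bonds change in the step `N[C:8]1=[N:9]C[C:5](=O)[NH:4]1>>[H]/[N:4]=[C:8](\N)[N:9]1C[C:5]1=O`, and how far is its barrier corrected between two kinds of energy? The ring of atoms in which the bonds change has four members at the saddle point: N4, C5, N9 and C8. Sorted by what happens to the bonds, this step stands with steps that start from one molecule, from a public data set, recomputed at one level, in which likewise a carbon-nitrogen bond forms, a carbon-nitrogen bond breaks, a carbon-nitrogen single bond becomes a double bond and a carbon-nitrogen double bond becomes a single bond. The class takes in which changing bonds share an atom and leaves out all else in a structure; in size the members go up to 9 non-hydrogen atoms. The reactant is one neutral molecule built on a five-membered ring of N4, C5, a methylene carbon, N9 and C8. C8 is the carbon of a guanidine unit: it carries an amino group outside the ring, a double bond to N9 and a single bond to N4. N4 bears one hydrogen and joins C8 to C5. C5 is a carbonyl carbon, and N4-C5 is the amide bond of the ring. N9 bears no hydrogen and is joined to the methylene carbon, which is joined to C5. In this step the new C5-N9 bond forms across the ring and the N4-C5 bond breaks. N4-C8 rises to a double bond, and C8-N9 drops to a single bond. The product holds a new three-membered ring of N9, the methylene carbon and C5, with the carbonyl group on C5. N4 is now an imine nitrogen outside any ring, and C8 is a substituent on N9. In this class one molecule passes through the saddle point; its barriers here are measured from the minimum at the reactant end of the path, at B3LYP-D3(BJ)/def2-SVP, on that level's own geometries and harmonic frequencies, the gas ideal at 1 atm, 298.15 K. A free energy of activation holds more than the electronic barrier: the changes in zero-point energy and thermal enthalpy, and the entropy change times minus the temperature. The electronic barrier of this step, 70.0 kcal/mol, becomes 66.9 kcal/mol in free energy: the correction amounts to -3.1 kcal/mol. The entropy term alone comes to -0.8 kcal/mol: a single molecule keeps its translation and nearly all its rotation on the way to the saddle point. Among 76 steps of this class the correction runs from -3.2 kcal/mol to -0.7 kcal/mol in four cases of five, with -1.8 kcal/mol as its median; the step told here lies inside that range. With only the electronic barrier of a further step in hand: take off 1.8 kcal/mol, keep 1.4 kcal/mol as margin; at least four of five counted steps lay inside. Here: 70.0 kcal/mol less 1.8 kcal/mol leaves 68.2 kcal/mol, against 66.9 kcal/mol computed: 1.3 kcal/mol apart, inside the margin.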